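Let us start at the board, with the two partners as drawn: `c1csc(/[CH:3]=[CH:4]/[CH:6]=[CH2:7])c1.COC(=O)C[CH:2]=[O:9]>>COC(=O)C[C@@H:2]1[C@@H:3](c2cccs2)[CH:4]=[CH:6][CH2:7][O:9]1`. C3 carries a thiophene ring and stands at one end of the diene. C7, at the other end, is a plain methylene end. C2 is the aldehyde carbon, double-bonded to O9, and its neighbour is a methylene group that leads to the ester group.

As drawn, from left to right, this step is a hetero-Diels-Alder reaction of a diene with a heterodienophile.

Which bonds change? Two bonds form, C3-C2 and C7-O9. C2-O9, C3-C4 and C6-C7 each drop to a single bond, and C4-C6 rises to a double bond. The product ring has six atoms, with O9 among them. The transition state here is exo, and its reacting atoms form a ring of six.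

What would you expect from the structures alone? The forecaster reasoned that the ester group would activate the carbonyl only mildly because it stood out of conjugation. It expected a reluctant partner without an acid catalyst and a barrier above that of an all-carbon case. For the reaction energy, the forecaster reasoned that two pi bonds would be traded for two sigma bonds. It thought the strong carbonyl pi bond and the lost conjugation of diene and thiophene would cost energy. The forecaster concluded that the step should run clearly downhill but less so than an all-carbon case.

Now you can turn to the numbers. Unless something else is named, barriers are counted from the separated molecules and given in electronic energy, in the gas phase, at ωB97M-V/def2-TZVP//B3LYP-D3(BJ)/def2-SVP. How high is the barrier, then? The calculation finds a barrier of 22.9 kcal/mol above the separated molecules, in electronic energy at ωB97M-V/def2-TZVP//B3LYP-D3(BJ)/def2-SVP in the gas phase. The blind forecast of 28.0 kcal/mol for the barrier in electronic energy above the separated molecules at ωB97M-V/def2-TZVP//B3LYP-D3(BJ)/def2-SVP in the gas phase turned out 5.1 kcal/mol too high.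

That is one number for one saddle point, so let us go through its other forms. Zero-point energy is the vibrational energy that a molecule keeps even in its lowest state. Include it and you reach a barrier of 25.5 kcal/mol above the separated molecules, in electronic energy with zero-point energy at ωB97M-V/def2-TZVP//B3LYP-D3(BJ)/def2-SVP in the gas phase. Enthalpy brings a barrier of 24.4 kcal/mol above the separated molecules, in enthalpy at ωB97M-V/def2-TZVP//B3LYP-D3(BJ)/def2-SVP in the gas phase. And free energy? The harmonic treatment gives a barrier of 40.1 kcal/mol above the separated molecules, in free energy (harmonic, 1 atm) at ωB97M-V/def2-TZVP//B3LYP-D3(BJ)/def2-SVP in the gas phase. Handling the low modes after Grimme gives a barrier of 40.7 kcal/mol above the separated molecules, in free energy (low modes after Grimme, 1 atm) at ωB97M-V/def2-TZVP//B3LYP-D3(BJ)/def2-SVP in the gas phase. Next comes the standard state, where the harmonic treatment yields a barrier of 38.2 kcal/mol above the separated molecules, in free energy (harmonic, 1 M) at ωB97M-V/def2-TZVP//B3LYP-D3(BJ)/def2-SVP in the gas phase. With the Grimme low modes you arrive at a barrier of 38.8 kcal/mol above the separated molecules, in free energy (low modes after Grimme, 1 M) at ωB97M-V/def2-TZVP//B3LYP-D3(BJ)/def2-SVP in the gas phase.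

Now keep the geometries and vary the method. One set of structures, the saddle point and the minima on both sides as optimised at B3LYP-D3(BJ)/def2-SVP, gives a barrier in electronic energy above the separated molecules in the gas phase of 16.7 kcal/mol at B3LYP-D3(BJ)/def2-SVP, 22.5 kcal/mol at B3LYP-D3(BJ)/def2-TZVP, 23.5 kcal/mol at ωB97X-D/6-311+G(d,p), 20.0 kcal/mol at ωB97X-D/def2-SVP and 22.9 kcal/mol at ωB97M-V/def2-TZVP. Take the geometry's own level as your reference. In electronic energy in the gas phase, the change from B3LYP-D3(BJ)/def2-SVP to ωB97X-D/def2-SVP//B3LYP-D3(BJ)/def2-SVP raises the barrier, counted from the separated molecules, by 3.3 kcal/mol. In electronic energy in the gas phase, the change from B3LYP-D3(BJ)/def2-SVP to B3LYP-D3(BJ)/def2-TZVP//B3LYP-D3(BJ)/def2-SVP raises the barrier, counted from the separated molecules, by 5.8 kcal/mol. In electronic energy in the gas phase, the change from B3LYP-D3(BJ)/def2-SVP to ωB97X-D/6-311+G(d,p)//B3LYP-D3(BJ)/def2-SVP raises the barrier, counted from the separated molecules, by 6.8 kcal/mol.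

Where does the step lead? The geometry's own level gives a reaction energy that comes to -17.4 kcal/mol between the minima at the two ends of the path, in electronic energy at B3LYP-D3(BJ)/def2-SVP in the gas phase. The step shows a reaction energy that comes to -22.6 kcal/mol between the minima at the two ends of the path, in electronic energy at ωB97M-V/def2-TZVP//B3LYP-D3(BJ)/def2-SVP in the gas phase. It also has a reaction energy that comes to -26.7 kcal/mol between the separate, relaxed molecules of the two sides, in electronic energy at ωB97M-V/def2-TZVP//B3LYP-D3(BJ)/def2-SVP in the gas phase. The blind forecast of -18.0 kcal/mol for the reaction energy in electronic energy between the separate, relaxed molecules of the two sides at ωB97M-V/def2-TZVP//B3LYP-D3(BJ)/def2-SVP in the gas phase turned out 8.7 kcal/mol too high.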